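On seeing `Clc1ccc2c(ccnc2c1)N[C@@H]1[C@@H]2[N:9](CCC1)CCCC2.[Cl:1][CH2:8]C(=O)NC>>CNC(=O)[CH2:8][N@@+:9]12CCCC[C@@H]1[C@@H](Nc1ccnc3cc(Cl)ccc13)CCC2.[Cl-:1]`, the forecaster thought of two neutral molecules turning into an ammonium cation and a chloride anion.

The drawing shows a substitution of halide by a tertiary amine. Two bonds change: N9-C8 forms and C8-Cl1 breaks. N9 is a ring nitrogen bonded to three carbons, and C8 stands between Cl1 and the amide carbonyl.

The forecaster reasoned that charge must separate between the two sides. It expected this separation to make the transition state costly.

What might ease that cost? The forecaster argued that the carbonyl beside C8 would help by overlap with the breaking bond and by its electron withdrawal. The hydrogen on the amide nitrogen could reach toward the departing chloride, and the quinoline ring should absorb part of the growing dipole.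

What might add to it? Substituted ring carbons near N9 should make the approach to C8 harder. The forecaster thought this would keep the N9-C8 distance somewhat long. The forecaster reasoned that bringing two molecules together at one atmosphere would add a further cost in free energy.

How long should the two changing bonds be at the transition state? The forecaster argued that the need to build ionic character would stretch C8-Cl1 beyond its normal length. N9-C8 should be substantially formed and should stay longer than a finished ammonium bond.

Geometries and energies rest on OrbMol v2, a neural network potential. Counting starts at the isolated molecules, in gas-phase free energy (298 K, 1 atm, low modes after Grimme), save where noted.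

How high is the step? The calculation yields a 38.0 kcal/mol barrier. The blind forecast of 32.0 kcal/mol for the barrier lies 6.0 kcal/mol under the calculated value. The path began from a single starting conformer.

GFN2-xTB yielded both the charges and the Wiberg bond orders. How far have the two bonds changed at the transition state? The optimised structure carries a bond order of 0.37 for N9-C8 in the transition structure and a bond order of 0.50 for C8-Cl1.

What of the bond to chlorine? The computed lengths are C8-Cl1 at 1.78 Å at the path's reactant end and C8-Cl1 at 2.33 Å at the saddle point. The forecast of 2.40 Å for C8-Cl1 is 0.07 Å longer than the calculated value.

And the bond to nitrogen? In the calculation the lengths are N9-C8 at 1.51 Å at the end of the path and N9-C8 at 2.04 Å in the transition structure. The forecast of 2.00 Å for N9-C8 is 0.04 Å shorter than the calculated value. The potential approximates ωB97M-V with def2-TZVPD.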